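I start with what is drawn: `Cl[C:1]([CH:9]=[CH2:2])=[CH2:6].c1cc(C[CH:3]=[O:7])co1>>Cl[C:1]1=[CH:9][CH2:2][C@@H:3](Cc2ccoc2)[O:7][CH2:6]1`. The chlorine sits on C1. C1 also carries the methylene end C6 and the vinyl carbon C9, which is joined to C2. On the other partner, C3 is the aldehyde carbon, double-bonded to O7. C3 also bears a methylene group that leads to a furan ring.

As drawn, from left to right, this step is a hetero-Diels-Alder reaction of a diene with a heterodienophile.

Two bonds form, C2-C3 and C6-O7. C9-C1 rises to a double bond. C2-C9, C1-C6 and C3-O7 each drop to a single bond. I count the new ring: C1, C9, C2, C3, O7 and C6, six atoms.

What does the climb cost? I cannot say yet, so I take up the blind forecast. The forecaster reasoned from the structures alone. The forecaster reasoned that an aldehyde with only an alkyl group and no Lewis acid should be a weakly activated partner. The forecaster thought that the chlorine would perturb the diene only slightly. The forecaster expected no real help for the barrier from either partner. It reasoned that trading two pi bonds for two sigma bonds should give a net gain. It expected that gain to be smaller than in the all-carbon case because the carbonyl pi bond would be so costly to give up.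

Now I need a number. Here the level is ωB97M-V/def2-TZVP//B3LYP-D3(BJ)/def2-SVP in the gas phase, energies are told in electronic energy and a barrier is measured from the separated molecules, save where something else is named. The calculation arrives at a 26.7 kcal/mol barrier at ωB97M-V/def2-TZVP//B3LYP-D3(BJ)/def2-SVP in the gas phase, in electronic energy, above the separated molecules. The blind forecast of 28.0 kcal/mol for the barrier in electronic energy above the separated molecules at ωB97M-V/def2-TZVP//B3LYP-D3(BJ)/def2-SVP in the gas phase turned out 1.3 kcal/mol too high, which counts as a hit.

Next I ask where the count begins. I move the zero to the minimum at the reactant end. That count yields a 29.6 kcal/mol barrier at ωB97M-V/def2-TZVP//B3LYP-D3(BJ)/def2-SVP in the gas phase, in electronic energy, above the complex of the two partners.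

I check the distance between the two zeros at the geometry's own level as well. Counted from the complex of the two partners the barrier in electronic energy at B3LYP-D3(BJ)/def2-SVP in the gas phase is 4.1 kcal/mol higher than counted from the separated molecules. One caution: in a basis of this size each partner borrows the other's basis functions once the two are close, which lowers the complex and the transition state by a few kcal/mol against the separated molecules (basis-set superposition).

Now I hold the geometries and vary the level. With the saddle point and the minima on both sides kept as optimised at B3LYP-D3(BJ)/def2-SVP, the barrier in electronic energy above the separated molecules in the gas phase comes to 21.5 kcal/mol at B3LYP-D3(BJ)/def2-SVP, 25.3 kcal/mol at M06-2X/6-311+G(d,p), 25.8 kcal/mol at ωB97X-D/6-311+G(d,p), 24.7 kcal/mol at ωB97X-D/def2-SVP and 26.7 kcal/mol at ωB97M-V/def2-TZVP. I take each shift against the geometry's own level in turn. To begin, going from B3LYP-D3(BJ)/def2-SVP to M06-2X/6-311+G(d,p)//B3LYP-D3(BJ)/def2-SVP, in electronic energy in the gas phase, raises the barrier, counted from the separated molecules, by 3.8 kcal/mol. Then, going from B3LYP-D3(BJ)/def2-SVP to ωB97X-D/6-311+G(d,p)//B3LYP-D3(BJ)/def2-SVP, in electronic energy in the gas phase, raises the barrier, counted from the separated molecules, by 4.3 kcal/mol. The third entry stays with the small basis: going from B3LYP-D3(BJ)/def2-SVP to ωB97X-D/def2-SVP//B3LYP-D3(BJ)/def2-SVP, in electronic energy in the gas phase, raises the barrier, counted from the separated molecules, by 3.2 kcal/mol.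

The surroundings come next. Going from the gas phase to a conductor-like polarizable continuum model of acetonitrile at B3LYP-D3(BJ)/def2-SVP, in electronic energy, raises the barrier, counted from the separated molecules, by 1.6 kcal/mol. Then, with the other model, going from the gas phase to the SMD (solvation model based on density) continuum model of acetonitrile at B3LYP-D3(BJ)/def2-SVP, in electronic energy, raises the barrier, counted from the separated molecules, by 1.1 kcal/mol. I turn to the second solvent. Going from the gas phase to a conductor-like polarizable continuum model of toluene at B3LYP-D3(BJ)/def2-SVP, in electronic energy, moves the barrier, counted from the separated molecules, by 0.9 kcal/mol: the two values count as about the same. Then, with its other model, going from the gas phase to the SMD (solvation model based on density) continuum model of toluene at B3LYP-D3(BJ)/def2-SVP, in electronic energy, moves the barrier, counted from the separated molecules, by 0.6 kcal/mol: the two values count as about the same.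

I have reached the product. The geometry's own level returns a reaction energy of -23.9 kcal/mol at B3LYP-D3(BJ)/def2-SVP in the gas phase, in electronic energy, between the minima at the two ends of the path. The step reaches a reaction energy of -25.7 kcal/mol at ωB97M-V/def2-TZVP//B3LYP-D3(BJ)/def2-SVP in the gas phase, in electronic energy, between the minima at the two ends of the path. The calculation has a reaction energy of -29.2 kcal/mol at ωB97M-V/def2-TZVP//B3LYP-D3(BJ)/def2-SVP in the gas phase, in electronic energy, between the separate, relaxed molecules of the two sides. The blind forecast of -15.0 kcal/mol for the reaction energy in electronic energy between the separate, relaxed molecules of the two sides at ωB97M-V/def2-TZVP//B3LYP-D3(BJ)/def2-SVP in the gas phase turned out 14.2 kcal/mol too high.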